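Start with what sits on the reacting atoms in this drawing: `C[S@@+:1]([CH2-:7])[CH2:6][CH2:3]c1ccc(C(F)(F)F)cc1>>C[S:1][CH3:7].FC(F)(F)c1ccc([CH:3]=[CH2:6])cc1`. The step drawn here, read from left to right, is an alpha',beta elimination of a free sulfonium ylide over five centres, the ylide carbon taking the beta hydrogen, giving an alkene and a sulfide. What stands on the left? One molecule, the ylide `[CH2-:7][S@+:1](C)[CH2:6][CH2:3]c1ccc(C(F)(F)F)cc1`. Its sulfur, S1, has a formal positive charge and three different carbon groups: an unlabelled methyl group, the methylene carbon C7 with the formal negative charge, and the methylene carbon C6. S1 is drawn with a defined configuration. Which atom comes next along the chain? C3, bonded to C6. You will see that C3 carries two hydrogens, one of them the named H3, and a benzene ring. That ring has a trifluoromethyl group para to C3. And what stands on the right? Two molecules. One is the sulfide `C[S:1][CH3:7]`, a neutral molecule in which S1 bears two identical methyl groups: the unlabelled one and the one built on C7. S1 is no longer a stereocentre there. The other is the alkene `[CH2:6]=[CH:3]c1ccc(C(F)(F)F)cc1`, in which C3 and C6 are the two carbons of the double bond and C3 has one hydrogen left. Which bonds are new, and which are gone? H3-C7 forms, with H3 passing from C3 to C7, the carbon that had the formal negative charge. H3-C3 breaks in the same step. C6-S1 breaks as well, parting the sulfur from the two-carbon unit. C3-C6 rises to a double bond. Neither product carries a formal charge.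

Only the level of the energy changes: the geometries are those of B3LYP-D3(BJ)/def2-SVP; the energies are electronic, in the gas phase; each reaction energy is taken between the separate, relaxed molecules of the two sides. At B3LYP-D3(BJ)/def2-SVP this step's reaction energy is -32.5 kcal/mol; at B3LYP-D3(BJ)/def2-TZVP it is -30.0 kcal/mol: a shift of +2.5 kcal/mol. For this class (50 counted steps), the median shift is +2.0 kcal/mol and eight of ten fall between +0.7 kcal/mol and +2.6 kcal/mol; among those counted, this step lies inside that span. As to a further step of the class, the reaction energy at B3LYP-D3(BJ)/def2-TZVP is estimated as the one at B3LYP-D3(BJ)/def2-SVP plus 2.0 kcal/mol, with a margin of 1.3 kcal/mol, as far as that span reaches from the median; it is the shift's spread that the margin measures: how near either level comes to the true value is another matter. For this step the rule yields -32.5 kcal/mol plus 2.0 kcal/mol, that is -30.5 kcal/mol; the calculation at B3LYP-D3(BJ)/def2-TZVP has -30.0 kcal/mol; 0.5 kcal/mol apart, inside the margin.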